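`[c:6]1c(CCc2ccc(NC(CCc3ccccc3)=O)cc2)cc(O)cc1OC[CH:9]=[CH2:3]`

What does it take for the radical carbon C6 to bond to C9?

The step is drawn as `[c:6]1c(CCc2ccc(NC(CCc3ccccc3)=O)cc2)cc(O)cc1OC[CH:9]=[CH2:3]>>C(=O)(Nc1ccc(cc1)CCc1cc(cc2OC[C@H:9]([CH2:3])[c:6]21)O)CCc1ccccc1`. The drawing shows a five-membered ring closure by an aryl radical on an allyl group.

Which bonds change? One bond forms, C9-C6. C3-C9 drops to a single bond. Nothing breaks outright, and no atom moves from one molecule to another, for the whole change lies within one molecule.

What stands around the reacting atoms? C6 is a ring carbon that bears the unpaired electron. One of its neighbours in the ring carries the allyl oxygen, and the other carries a two-carbon chain that runs to a second aromatic ring with an amide group on it. C9 is the inner carbon of the double bond and is joined to the methylene group on the oxygen. C3 is the terminal methylene carbon. In the product, C3 carries the unpaired electron, and C9 is a stereocentre.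

How far apart are the reacting atoms at the saddle point, and what has become of the double bond there? The computed structure has C9-C6 measuring 2.35 Å at the saddle and a C3-C9 distance of 1.34 Å in the transition state.

How do these distances compare with the two minima? The reactant has C3-C9 at 1.33 Å at the start of the path. The product has C9-C6 measuring 1.52 Å at the path's product end and a C3-C9 distance of 1.48 Å at the path's end.

How high is the climb? For all energies here, values are gas-phase electronic energy, counted from the reactant-side minimum. The energies and geometries are those of the neural network potential OrbMol v2. The ring closure has a barrier of 2.1 kcal/mol. A single starting conformer stands behind the barrier.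

And where does the product stand in energy? The step comes with a -35.4 kcal/mol reaction energy, between the minima at either end. The potential aims to copy ωB97M-V with def2-TZVPD.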